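Look at what the drawing puts around the reacting atoms: `c1c2c(/C=N/[C@@H](C(C)C)[C:1](=O)[O-:8])c[nH]c2ccc1.C(=C)[CH2:5][Br:2]>>c1c2c(/C=N/[C@@H](C(C)C)[C:1]([O:8][CH2:5]C=C)=O)c[nH]c2ccc1.[Br-:2]`. What sits at O8? In the substrate, O8 carries the formal negative charge and belongs to a carboxylate group with C1 at its centre. C1 is bonded to a stereocentre, and that carbon bears an isopropyl group and the imine nitrogen, whose carbon carries an indole ring. What sits at C5? In the allyl bromide, C5 is a methylene carbon with Br2 on one side and the vinyl group on the other.

Now you compare the two sides. In the product, O8 stands between C1 and C5 in an allyl ester, and Br2 stands alone as bromide. Which bonds have to change, then? O8-C5 forms and C5-Br2 breaks, so you watch two bonds, and both meet at C5. The drawing shows a displacement of halide from an alkyl halide by a carboxylate.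

That leaves you some open questions. How long are these two bonds at the transition state? How far has each one changed there? Which partner gives up electrons? And what is the barrier?

Take the lengths. The saddle point shows lengths of 2.10 Å for O8-C5 and 2.45 Å for C5-Br2 in the transition structure. For comparison, the two outer pictures give a C5-Br2 length of 1.99 Å at the reactant end of the path and an O8-C5 distance of 1.46 Å in the path's last minimum.

What about the bonds themselves? For these, note that GFN2-xTB supplied charges and Wiberg bond orders. Here you find a bond order of 0.27 for O8-C5 at the saddle point and a bond order of 0.49 for C5-Br2. And what of the carboxylate's own bond to O8, drawn single on both sides? Its entry is a bond order of 1.42 for C1-O8.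

Which way does the charge go? The substrate has given up charge at the saddle point, and the allyl bromide has taken up charge at the saddle point.

Now for the height, and note the setting: gas-phase electronic energy, with barriers measured from the complex of the two partners, if nothing else is said. The structures and energies were produced by OrbMol v2 (a neural network potential). How high is this step, then? The calculation arrives at a barrier that comes to 11.8 kcal/mol. A single initial conformer stands behind the barrier. The potential approximates ωB97M-V in def2-TZVPD.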